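`[CoH:4]<-1(<-[C-:6]#[O+])(<-[CH:3](=[CH2:5]1)C[C@@H]1C(=O)N(C2(C=CC(C=C2)=O)OC1)C(C)C)(<-[C-]#[O+])<-[P:1](c1ccccc1)(C)C`

The organic partner is a terminal alkene, C3-C5, whose inner carbon C3 carries a methylene link to an oxazinanone ring. That ring bears an isopropyl group on nitrogen and shares its spiro carbon with a cyclohexadienone, while the alkene sits side-on on cobalt, Co4, which also holds the hydride H4. Here is the step, colleague:

`[CoH:4]<-1(<-[C-:6]#[O+])(<-[CH:3](=[CH2:5]1)C[C@@H]1C(=O)N(C2(C=CC(C=C2)=O)OC1)C(C)C)(<-[C-]#[O+])<-[P:1](c1ccccc1)(C)C>>[Co:4](<-[C-:6]#[O+])(<-[P:1](c1ccccc1)(C)C)([CH2:5][CH2:3]C[C@@H]1C(=O)N(C(C)C)C2(OC1)C=CC(C=C2)=O)<-[C-]#[O+]`

The step is a hydride shift from cobalt to the inner carbon of a bound alkene. In the starting complex Co4 holds dimethylphenylphosphine and two carbon monoxide ligands. The origin of energies and geometries is OrbMol v2, which is a neural network potential; OrbMol v2 was fitted to ωB97M-V/def2-TZVPD, and a small network taught at that level on similar steps corrected both geometries and energies. C3-H4 forms, and Co4-H4 and Co4-C3 pass into an agostic contact. Though it is not drawn, at the end H4 and C3 are still held by Co4, an agostic contact.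

The forecaster was given the structures, the type of step, the method and a remark on the start, but no number. The forecaster placed the alkene in the equatorial plane of the metal, with its C3-C5 axis poorly aligned with Co4-H4. It reasoned that the alkene had to turn about the metal-alkene axis until C3, C5, Co4 and H4 were nearly coplanar, a cheap motion by itself that still gave up back-donation from the metal and added that penalty to the barrier. It judged the phosphine a stronger donor than carbon monoxide, one that enriched the metal, held the alkene tighter and made H4 somewhat more hydridic, while its place beside H4 added only mild crowding. It expected cobalt to settle on the unhindered terminal C5, keeping the substituted chain away from the metal, and it gave the remote dienone, amide and isopropyl groups only minor effects, barring weak contacts with the phenyl ring of the phosphine. The forecaster reasoned that hydride migration on late metals runs easily, as the spherical orbital of hydrogen can bond toward both partners at once, and it expected a modest barrier. It pictured an early to intermediate saddle point, with Co4-H4 only slightly stretched, C3 and H4 still far apart, and the hydrogen bridging Co4 and C3.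

Turning to the calculation, the geometry comes first. The alkene starts turned across the bond from Co4 to H4 and has not fully lined up at the transition state. At the start P1 stands beside H4 on Co4, and at the end it still stands beside H4. The scale is gas-phase electronic energy, from the starting minimum. The shift crosses a 10.5 kcal/mol barrier. A single starting conformer lies behind the barrier. For the barrier the guess, 10.5 kcal/mol, equals what was computed. End minus start comes to -0.7 kcal/mol, and the two count as level.

What does the moving hydrogen do on its way across? At the transition state C3-H4 is 1.66 Å, at the end 1.16 Å; for C3-H4 at the transition state the forecast stood at 1.70 Å, 0.04 Å too long. How does cobalt keep its hold on it? Co4-H4 is 1.47 Å at the start, 1.49 Å at the transition state and 1.77 Å at the end. The guess of 1.53 Å for Co4-H4 in the transition structure was 0.04 Å too long. And what happens to the carbons of the alkene? Co4-C3 is 2.07 Å at the start, 2.11 Å at the saddle and 2.24 Å at the end. At the transition state C3-C5 is 1.41 Å; it is 1.40 Å at the start and 1.50 Å at the end. Co4-C5 moves from 2.04 Å in the transition structure to 1.95 Å at the end. What about the ligands on cobalt? At the saddle point Co4-P1 reads 2.21 Å; it is 2.15 Å at the start and 2.23 Å at the end. Co4-C6 moves from 1.80 Å through 1.77 Å at the saddle point to 1.75 Å.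

Keep these notes beside the step when you use it. All three points were treated with paired spins, as a singlet. Electronic energies contain no zero-point energy, while a hydrogen moves in this step. Forms with the ligands rearranged were not computed. No other reactive group of the molecule was tested. This is one step of the cycle, from a complex taken as already formed. The calculation did not choose which carbon ends on cobalt; the drawing set it.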